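I look at what is drawn: `O=C1C(O)=C(C(c2ccc(cc2)Cl)=O)[C@H](N1C[CH:1]=[CH2:8])c1ccc(cc1)C(F)(F)F.[O-:9][N+:2]#[C:6]c1ccc(cc1)F>>[N:2]1=[C:6](c2ccc(F)cc2)[CH2:8][C@H:1](CN2[C@@H](C(C(c3ccc(cc3)Cl)=O)=C(C2=O)O)c2ccc(cc2)C(F)(F)F)[O:9]1`. In kind, the step is a cycloaddition of a nitrile oxide to a terminal alkene. I read the left side. In the substrate an allyl group sits on the nitrogen of a lactam ring with five ring atoms. Its alkene is C8-C1. C8 is the terminal carbon, and C1 is bonded to the methylene next to nitrogen. In the fluorophenyl nitrile oxide, C6 carries the ring and is bonded to N2, and N2 is bonded to O9. Now the right side. C8-C6 is a new bond, and C1-O9 is a new bond. C8-C1 falls to a single bond. C6-N2 is drawn triple on the left and double on the right. So a new ring closes through C1, C8, C6, N2 and O9.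

What could one say from this alone? The forecaster was given the drawings, the changing bonds, the method and what was asked, but no number. The forecaster judged the alkene to be essentially unactivated. It thought the lactam nitrogen should have little effect on the barrier because it was not conjugated with the double bond. It expected the para-fluorine to change little. The forecaster reasoned that the rings, the enol and the ketone of the substrate could make dispersion and electrostatic contact with the incoming dipole. The forecaster concluded that this contact should lower the barrier below that of small partners. The forecaster expected C8-C6 to be the shorter forming contact. It reasoned that C1-O9 should remain the longer one because the oxygen end should form its bond later.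

Now the calculation. The neural network potential OrbMol v2 gave both geometries and energies. The potential mimics ωB97M-V with def2-TZVPD. Geometries and energies both include a correction from a small network taught on like steps at the potential's target DFT level. Barriers are counted from the separate molecules, as gas-phase electronic energy.

I take the energy of the whole step. The calculation returns a reaction energy of -58.2 kcal/mol between the separated, relaxed molecules of both sides. How high does the barrier lie? The climb comes out as an activation barrier of 8.1 kcal/mol. The blind guess of 9.5 kcal/mol for the barrier ended up 1.4 kcal/mol too high. The barrier belongs to one starting conformer.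

Next, the bonds. GFN2-xTB yielded the Wiberg bond orders and the charges. For the new pair I read a bond order of 0.25 for C8-C6 in the transition state and a bond order of 0.18 for C1-O9. The old bonds carry a bond order of 1.71 for C8-C1, a bond order of 2.05 for C6-N2 and a bond order of 1.39 for N2-O9.

I turn to the two molecules as wholes. The substrate has given up electron density at the saddle point, and the fluorophenyl nitrile oxide has taken up electron density at the transition state.

Now the distances. For the finished bonds I note C8-C6 of length 1.51 Å at the product end and C1-O9 at 1.45 Å in the path's last minimum. The saddle point has C8-C6 at 2.22 Å. The forecast of 2.25 Å for C8-C6 was 0.03 Å too long. The other contact stands as C1-O9 at 2.28 Å at the saddle. The guess of 2.45 Å for C1-O9 turned out 0.17 Å too long.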